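Looking at `FC(F)(F)/[CH:9]=[CH:5]/[CH:2]=[CH2:4].N#Cc1cccc([CH:7]=[O:6])c1>>N#Cc1cccc([C@@H:7]2[CH2:4][CH:2]=[CH:5][C@H:9](C(F)(F)F)[O:6]2)c1`, the forecaster thought that neither molecule would donate well. As drawn, from left to right, this step is a hetero-Diels-Alder reaction of a diene with a heterodienophile. Partner A is `[CH2:4]=[CH:2]/[CH:5]=[CH:9]/C(F)(F)F`, which bears C2, C4, C5 and C9, and partner B is `N#Cc1cccc([CH:7]=[O:6])c1`, which bears O6 and C7.

Reading the drawing, we see two bonds that must form, C4-C7 and C9-O6, and a ring of six atoms that closes in the product with O6 as one of its members. As drawn, C2-C5 rises to a double bond, while C4-C2, C5-C9 and C7-O6 each drop to a single bond. The aryl ring stays on C7 and the trifluoromethyl group stays on C9.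

Now back to the forecaster's train of thought. The forecaster judged both partners to be electron-poor and expected the barrier to exceed that of matched partners. The forecaster reasoned that C4-C7 would be the tighter of the new bonds, because C7 should be the electrophilic site and C4 the most nucleophilic end. C9-O6 was expected to stay stretched, since the forecaster mistook it for the longer bond at equilibrium (a carbon-oxygen single bond is in fact shorter than a carbon-carbon one) and since it should form at the carbon with the trifluoromethyl group. The forecaster concluded that one tight bond and one stretched bond would balance out in a central transition state.

Let us go to the saddle point itself. It has a single imaginary frequency of 541i cm-1, and its reacting atoms form a ring of six atoms in the endo shape. We take the carbon-carbon bond on its own. The finished bond has C4-C7 measuring 1.54 Å at the product end of the path, and the saddle point has C4-C7 measuring 2.08 Å at the transition state. The forecast of 2.02 Å for C4-C7 turned out 0.06 Å too short, which counts as a hit.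

Now we move across the ring to the oxygen. The finished bond here has C9-O6 measuring 1.42 Å at the product end of the path, and the saddle point has C9-O6 measuring 1.95 Å at the transition state. The forecast of 2.60 Å for C9-O6 turned out 0.65 Å too long.

How far have these bonds come? Here by bond order is meant the Wiberg bond order in the IAO basis, by charge the IAO charge, at B3LYP-D3(BJ)/def2-SVP. The optimised structure carries C4-C7 with a bond order of 0.45 at the transition state and C9-O6 with a bond order of 0.41. C4-C7 stands at 46% of its change in bond order, and C9-O6 stands at 43% of its change in bond order. The two forming bonds have made 44% of their change in bond order on average. The blind forecast that the transition state would be central holds: the transition state is central. At the transition state, C4-C7 and C9-O6 are about equally far along. The path has a single stage, and along the path C4-C7 and C9-O6 change together.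

The bonds of the old skeleton belong on the board as well, and the saddle point holds C2-C5 with a bond order of 1.45 at the transition state, C4-C2 with a bond order of 1.40 and C5-C9 with a bond order of 1.41. What about charge moving across the pair? Partner A has given up 0.19 e of charge at the transition state, and partner B has taken up 0.19 e of charge at the transition state. On the orbital side, the gap from the HOMO of partner B to the LUMO of partner A at B3LYP-D3(BJ)/def2-SVP, 5.8 eV, is larger than the gap from the HOMO of partner A to the LUMO of partner B at B3LYP-D3(BJ)/def2-SVP, 4.6 eV.

Now we come to the energies. Unless something else is named, barriers are counted from the separated molecules and given in electronic energy, in the gas phase, at B3LYP-D3(BJ)/def2-TZVP//B3LYP-D3(BJ)/def2-SVP. We ask what each partner pays to reach its saddle-point shape, and the electronic distortion energy of partner B at B3LYP-D3(BJ)/def2-SVP in the gas phase, 12.9 kcal/mol, is smaller than that of partner A, 29.9 kcal/mol. Once distorted, the pair has an electronic interaction energy of -23.0 kcal/mol between the two distorted partners at the transition state at B3LYP-D3(BJ)/def2-SVP in the gas phase. For the step as a whole, the calculation gives a -16.1 kcal/mol reaction energy between the separate, relaxed molecules of the two sides, in electronic energy at B3LYP-D3(BJ)/def2-TZVP//B3LYP-D3(BJ)/def2-SVP in the gas phase.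

And how high is the barrier itself? The barrier in electronic energy above the separated molecules in the gas phase, always with the saddle point and the minima on both sides as optimised at B3LYP-D3(BJ)/def2-SVP, comes to 19.9 kcal/mol at B3LYP-D3(BJ)/def2-SVP, 29.3 kcal/mol at B3LYP/6-31G(d), 20.9 kcal/mol at M06-2X/6-31G(d), 26.4 kcal/mol at ωB97X-D/6-311+G(d,p) and 25.1 kcal/mol at B3LYP-D3(BJ)/def2-TZVP. The blind forecast of 27.0 kcal/mol for the barrier in electronic energy above the separated molecules at B3LYP-D3(BJ)/def2-TZVP//B3LYP-D3(BJ)/def2-SVP in the gas phase turned out 1.9 kcal/mol too high, which counts as a hit. With the geometries unchanged, a better level, ωB97M-V/def2-TZVP, gives this step a barrier of 25.6 kcal/mol and a reaction energy of -25.5 kcal/mol.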